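`COc1cccc(/[N:3]=[CH:2]/[CH:8]=[C:4](C)[CH3:7])c1>>COc1cccc([NH:3]/[CH:2]=[CH:8]\[C:4](C)=[CH2:7])c1`

`C[C:4]([CH3:7])=[CH:8]/[CH:2]=[N:3]/C1CC1>>C[C:4](=[CH2:7])/[CH:8]=[CH:2]\[NH:3]C1CC1`

One class holds both reactions shown: taken from left to right as drawn, either one is a [1,5] sigmatropic shift of hydrogen from a methyl group, cis to the imine carbon and facing the lone pair of nitrogen, to the nitrogen of a 1-azadiene, giving a dienamine.

Both reactions share one labelled chain of atoms, N3, C2, C8, C4 and C7, and the bonds of that chain change alike in the two. The left-hand side of each is an azadiene: N3 is doubly bonded to C2, C2 singly bonded to C8 and C8 doubly bonded to C4, while C4 bears a methyl group and the methyl carbon C7 with its hydrogen H7. The right-hand side of each is a dienamine with C7 as its methylene end. The N3-H7 bond is new on the right-hand side, and the C7-H7 bond is lost. C2-N3 drops to a single bond, and C4-C8 drops to a single bond. C2-C8 rises to a double bond, and C4-C7 rises to a double bond. The one group that is changed is the substituent on N3: a 3-methoxyphenyl group in the 3-methoxyphenyl member and a cyclopropyl group in the cyclopropyl member. On both sides of each reaction, a ring carbon of this group is bonded directly to N3, an atom whose bonds change. In the 3-methoxyphenyl member, the methoxy group stands meta to that ring carbon.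

The four numbers rest on the structures optimised at B3LYP-D3(BJ)/def2-SVP; gas phase and electronic energy are common to the four reaction energies; either member's reaction energy is a difference between the reactant and the product, each at its lowest located minimum: right-hand side less left-hand side; reaction energies are ranked with their signs, the more negative being the lower, and not ranked at 1.0 kcal/mol or less apart. At B3LYP-D3(BJ)/def2-SVP the reaction energy of the 3-methoxyphenyl member is 1.0 kcal/mol and that of the cyclopropyl member 6.0 kcal/mol: the 3-methoxyphenyl member is lower in reaction energy by 5.0 kcal/mol. The reaction energies at B3LYP-D3(BJ)/def2-TZVP are 1.2 kcal/mol (the 3-methoxyphenyl member) and 6.5 kcal/mol (the cyclopropyl member), so that the 3-methoxyphenyl member lies 5.3 kcal/mol lower. The cyclopropyl member's reaction energy less the 3-methoxyphenyl member's equals the energy of an exchange on paper, in which the cyclopropyl member's reaction runs forwards and the 3-methoxyphenyl member's backwards. Putting B3LYP-D3(BJ)/def2-TZVP in place of B3LYP-D3(BJ)/def2-SVP shifts the 3-methoxyphenyl member's reaction energy by +0.2 kcal/mol and the cyclopropyl member's by +0.5 kcal/mol: the difference goes from +5.0 kcal/mol to +5.3 kcal/mol, a change of 0.3 kcal/mol. For 57 pairs from 46 reactions of the class, a reaction energy shifts by 0.3 kcal/mol in the median, a difference by 0.2 kcal/mol (sizes only); eight in ten differences change by 0.8 kcal/mol at most; ranking is possible at B3LYP-D3(BJ)/def2-SVP for 50 pairs: at B3LYP-D3(BJ)/def2-TZVP the ranking comes out the same in 46, opposite in none, too close to call in 4; this pair was itself counted. Looking ahead to the next pair of this class, take the difference as it stands at B3LYP-D3(BJ)/def2-SVP and use that value at B3LYP-D3(BJ)/def2-TZVP: eight pairs out of ten stay within 0.8 kcal/mol; the ranking is kept in 46 of 50 ranked pairs; the 0.2 kcal/mol of a difference compares with 0.3 kcal/mol for a reaction energy on its own: larger, though not double; the 0.8 kcal/mol reflects how the differences scatter, not how accurate either level is. This pair: a change of 0.3 kcal/mol in the difference, within the 0.8 kcal/mol that covers eight pairs in ten; at B3LYP-D3(BJ)/def2-SVP as at B3LYP-D3(BJ)/def2-TZVP, the lower reaction energy belongs to the 3-methoxyphenyl member.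

How often such an estimate holds was counted on some computed cases of the class; for further cases it may hold less often.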